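`COc1ccc(S(=O)(=O)N2CC[CH:6]([C:7](=[O:2])[N:3]([CH2:5][CH3:4])[CH2:8]c3ccccc3)[CH2:1]C2)cc1OC`

Beside the moving part sit O2 and the piperidine carbon C6 on the carbonyl side, and on the nitrogen side the ethyl group, joined through C5, and the benzyl group, joined through C8. The molecule is `COc1ccc(S(=O)(=O)N2CC[CH:6]([C:7](=[O:2])[N:3]([CH2:5][CH3:4])[CH2:8]c3ccccc3)[CH2:1]C2)cc1OC`, and the bond that turns is C7-N3, with the sulfonyl group and the dimethoxyphenyl ring at the far end of the piperidine. What happens here is a rotation about the bond from carbon to nitrogen of a tertiary amide. The side of O2 is held by C8 in the starting form and by C5 in the final form. The source of energies and coordinates is a neural network potential, OrbMol v2.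

A blind forecast came first; the forecaster saw the kind of step, the drawing and a short note on the start, and no number. The forecaster took the partial double bond between C7 and N3 as held by donation of the nitrogen lone pair into the carbonyl, and reasoned that turning it removed that donation, as in any unhindered dialkyl amide. The branched ring carbon C6 pressed against whichever nitrogen substituent lay on its side, and that pressure was judged partly relieved at the saddle point, where the nitrogen substituents left the amide plane, so the forecaster took the barrier down from the ordinary dialkyl figure. The sulfonyl-bearing ring seemed too remote to matter, and the dimethoxyarene irrelevant unless it folded back. Ethyl and benzyl both attach through a methylene, so the two end states were judged close in energy, with a slight cost for moving the benzyl from beside O2 to beside the ring carbon. At the transition state the lost donation was taken to stretch C7-N3 toward a single bond to a pyramidal nitrogen.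

OrbMol v2 imitates ωB97M-V with def2-TZVPD. C7-N3 runs from 1.37 Å through 1.44 Å at the top of the barrier to 1.37 Å. The forecast of 1.45 Å for the axis at the saddle point turned out 0.01 Å too long. The total of the bond angles around N3 reads about 330° at the top of the barrier, against 360° in the starting form and 357° in the final form. In the starting form the torsion angle O2-C7-N3-C5 is about 160°, at the top of the barrier 68°, in the final form about 0°. The torsion O2-C7-N3-C8 reads -57° at the top of the barrier, against about -15° in the starting form and about -160° in the final form. At the top of the barrier C8 and C5 straddle the carbonyl plane and lean toward O2. The group joined through C5-N3 turns as well: in the starting form the torsion C4-C5-N3-C8 is about -75°, at the top of the barrier -87°, in the final form about -120°. C7-C6 turns as well on the way: at the top of the barrier the dihedral angle N3-C7-C6-C1 comes to 162°; it is about 145° in the starting form and about -175° in the final form. Just one of the two ways over the top was computed.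

The ethyl and benzyl groups have now changed sides. The zero is the first minimum, with gas-phase electronic energy. The crossing takes a barrier of 6.8 kcal/mol. The path was followed from a single starting conformer. On the barrier the forecaster named 15.5 kcal/mol, which is 8.7 kcal/mol too high. The step ends 7.3 kcal/mol below its start, which leaves 14.1 kcal/mol for the reverse step. For end minus start the forecast came to 0.3 kcal/mol, 7.6 kcal/mol too high.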